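A: Start with the drawn reactant, `C/[N:5]=[C:6](N)/[C:9](N)=[CH:3]\N`. N5 carries a methyl group and is doubly bonded to C6. C6 bears an amino group and is singly bonded to C9. C9 bears a second amino group and is doubly bonded to C3, and C3 holds a third amino group and one hydrogen.

B: So every carbon of the chain has an amino group on it. What does the chain turn into?

A: The product is `C[N:5]1[C:6](N)=[C:9](N)[C@H:3]1N`. C3-N5 forms, and that joins the two ends of the chain. C9-C3 drops to a single bond, C6-C9 rises to a double bond, and C6-N5 drops to a single bond. C3 becomes a stereocentre that still holds its amino group and its hydrogen.

B: One new bond, then, and three bonds that change their order. What do the reacting atoms look like at the saddle point?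

A: There N5, C6, C9 and C3 form a ring of four atoms. The saddle point and the minima on both sides of it were optimised at B3LYP-D3(BJ)/def2-SVP.

B: Then I have four questions. How high is the barrier at the level of the geometries? What do the other levels give as single points on these structures? How much does the number move from one level to the next? And what does the dispersion term contribute?

A: The convention comes before any number: barriers are counted from the minimum at the reactant end of the path; unless something else is named they are given in electronic energy, in the gas phase, at B3LYP-D3(BJ)/def2-SVP.

B: Good. Now the barriers, one level after another.

A: According to the calculation, with the saddle point and the minima on both sides kept as optimised at B3LYP-D3(BJ)/def2-SVP, the barrier in electronic energy above the minimum at the reactant end of the path in the gas phase comes to 50.6 kcal/mol at B3LYP-D3(BJ)/def2-SVP, 50.7 kcal/mol at B3LYP/def2-SVP, 52.4 kcal/mol at M06-2X/def2-TZVP and 50.5 kcal/mol at ωB97M-V/def2-TZVP.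

B: And the energy of the ring against the open chain?

A: At the level of the geometries the calculation gives a reaction energy in electronic energy between the minima at the two ends of the path at B3LYP-D3(BJ)/def2-SVP in the gas phase that comes to 32.2 kcal/mol. With the dispersion term left out it gives a reaction energy in electronic energy between the minima at the two ends of the path at B3LYP/def2-SVP//B3LYP-D3(BJ)/def2-SVP in the gas phase that comes to 31.8 kcal/mol.

B: And the two levels with the other basis set?

A: The calculation gives a reaction energy in electronic energy between the minima at the two ends of the path at M06-2X/def2-TZVP//B3LYP-D3(BJ)/def2-SVP in the gas phase that comes to 28.2 kcal/mol. The fourth value is a reaction energy in electronic energy between the minima at the two ends of the path at ωB97M-V/def2-TZVP//B3LYP-D3(BJ)/def2-SVP in the gas phase that comes to 27.6 kcal/mol.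

B: Back to the barrier, and to the shifts against the level of the geometries. What does the dispersion term do?

A: As the calculation has it, at B3LYP-D3(BJ)/def2-SVP, in electronic energy, the D3(BJ) dispersion term moves the barrier, counted from the minimum at the reactant end of the path, by 0.1 kcal/mol, which counts as about the same.

B: Next in the same order?

A: By the calculation, in electronic energy in the gas phase, the change from B3LYP-D3(BJ)/def2-SVP to M06-2X/def2-TZVP//B3LYP-D3(BJ)/def2-SVP raises the barrier, counted from the minimum at the reactant end of the path, by 1.8 kcal/mol.

B: And the remaining level?

A: By the calculation again, in electronic energy in the gas phase, the change from B3LYP-D3(BJ)/def2-SVP to ωB97M-V/def2-TZVP//B3LYP-D3(BJ)/def2-SVP moves the barrier, counted from the minimum at the reactant end of the path, by 0.0 kcal/mol, which counts as about the same.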